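`C1CC1[N+:3](=[CH2:6])[O-:1].CCN(C)[C:8]#[N:2]`

Two bonds have to form in this step, C6-N2 and O1-C8, and the reaction as drawn is `C1CC1[N+:3](=[CH2:6])[O-:1].CCN(C)[C:8]#[N:2]>>CCN(C)[C:8]1=[N:2][CH2:6][N:3](C2CC2)[O:1]1`. Nothing is drawn as breaking outright. C6-N3 drops to a single bond, and the triple bond N2-C8 appears as a double bond in the product. The new ring holds O1, C8, N2, C6 and N3.

As drawn, from left to right, this step is a 1,3-dipolar cycloaddition of a nitrone to a cyano group.

Partner A is `[CH2:6]=[N+:3]([O-:1])C1CC1`, which bears O1, N3 and C6, and partner B is `CCN(C)[C:8]#[N:2]`, which bears N2 and C8. What sits on the reacting atoms? C6 is a methylene end with its two hydrogens. N3 bears the formal positive charge and a cyclopropyl ring, and O1 bears the formal negative charge. C8 carries an amino nitrogen with an ethyl and a methyl group, and N2 is the terminal atom of the cyano group.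

The drawing leaves several matters open. Do C6-N2 and O1-C8 form in step, or does one run ahead of the other? Where does the saddle point lie between the two ends, and how high is it? To follow the bonds, note that bond orders are Wiberg bond orders in the IAO basis and charges are IAO charges, at B3LYP-D3(BJ)/def2-SVP.

Start with the geometry. The saddle point has a single imaginary frequency of 376i cm-1, and in it the two new contacts stand at 2.07 Å for C6-N2 and 1.98 Å for O1-C8 at the transition state. The product carries C6-N2 measuring 1.45 Å at the product end of the path and O1-C8 measuring 1.37 Å.

How do the two new bonds compare at the saddle point? The bond order of C6-N2 at the transition state, 0.37, and that of O1-C8, 0.36, are about the same. C6-N2 and O1-C8 are about equally far along at the transition state, and along the path C6-N2 and O1-C8 change together. The motion through the saddle point has its own measure: C6-N2 makes up 60% of the stretching of the two forming bonds in the imaginary mode, and O1-C8 makes up 40% of the stretching of the two forming bonds in the imaginary mode.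

What of C6-N3, N2-C8 and N3-O1 at this point? The optimised structure has a C6-N3 bond order of 1.42 at the transition state, an N2-C8 bond order of 2.29 and an N3-O1 bond order of 1.13.

Where does this point lie on the path? On average the two forming bonds stand at 36% of their change in bond order, and the transition state is early. Along the path the bonds change in one stage.

Which partner gives up electrons as the contacts form? In the calculation, partner A has given up 0.08 e of charge at the transition state, and partner B has taken up 0.08 e of charge at the transition state.

Now the height of the pass. Unless the sentence names something else, read every energy as electronic energy at PBE0-D3(BJ)/def2-SVP on geometries from B3LYP-D3(BJ)/def2-SVP in the gas phase and every barrier as measured from the separated molecules. The calculation arrives at a barrier of 7.9 kcal/mol at PBE0-D3(BJ)/def2-SVP//B3LYP-D3(BJ)/def2-SVP in the gas phase, in electronic energy, above the separated molecules.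

How much does that height depend on the method? Level after level on the same structures (the saddle point and the minima on both sides, from B3LYP-D3(BJ)/def2-SVP), the barrier in electronic energy above the separated molecules in the gas phase reads 9.2 kcal/mol at B3LYP-D3(BJ)/def2-SVP, 13.5 kcal/mol at B3LYP-D3(BJ)/def2-TZVP, 14.4 kcal/mol at M06-2X/def2-TZVP, 12.8 kcal/mol at ωB97M-V/def2-TZVP and 7.9 kcal/mol at PBE0-D3(BJ)/def2-SVP.

What does it cost to bend each partner into shape? The electronic distortion energy of partner A at B3LYP-D3(BJ)/def2-SVP in the gas phase, 20.7 kcal/mol, is larger than that of partner B, 11.0 kcal/mol. Once both are bent, the two partners meet with an electronic interaction energy of -22.5 kcal/mol between the two distorted partners at the transition state at B3LYP-D3(BJ)/def2-SVP in the gas phase. The 20.7 kcal/mol of electronic energy to distort partner A, the 11.0 kcal/mol of electronic energy to distort partner B and the electronic interaction energy of -22.5 kcal/mol between them add up to the barrier of 9.2 kcal/mol in electronic energy above the separated molecules at B3LYP-D3(BJ)/def2-SVP in the gas phase.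

Where does the step end? The closed ring comes with a -44.1 kcal/mol reaction energy at PBE0-D3(BJ)/def2-SVP//B3LYP-D3(BJ)/def2-SVP in the gas phase, in electronic energy, between the separate, relaxed molecules of the two sides. For steps of this kind the more reliable ωB97M-V/def2-TZVP puts the reaction energy about 6 kcal/mol higher than PBE0-D3(BJ)/def2-SVP does, which would make it about -38 kcal/mol for this step.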